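Let's begin with the bonds that have to be made and broken, and for that you need the drawing: `c1cc(C2(c3ccoc3)C[C:7]([C:6](=[O:10])[O-:8])([N+:9](=[O:4])[O-:3])C2)co1>>[O:10]=[C:6]=[O:8].c1cc(C2(c3ccoc3)C[C:7](=[N+:9]([O-:4])[O-:3])C2)co1`. Read it by the labels. C6-C7 breaks, and no new bond forms. In the drawing, O8-C6 rises to a double bond, C7-N9 rises to a double bond, and N9-O4 drops to a single bond. The step drawn here, read from left to right, is a loss of carbon dioxide from a nitroacetate anion.

What else can you read off? C7 belongs to a four-membered ring, and the ring carbon across from it holds two furan rings. C6 leaves with O8 and O10, and C7 stays in the ring, now double-bonded to N9. The formal negative charge on O8 is gone in the product, and O4 bears one.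

So how high is the barrier, and which of its numbers do you quote? Does the kind of energy move it? Does the level? Does the medium?

We need a convention before any number. Here the level is ωB97M-V/def2-TZVP//B3LYP-D3(BJ)/ma-def2-SVP (with p functions on hydrogen) in a conductor-like polarizable continuum model of water, energies are told in electronic energy and a barrier is measured from the reactant at its lowest located minimum, save where something else is named; the geometries were optimised in that medium too. On that footing the calculation finds an 18.3 kcal/mol barrier above the reactant at its lowest located minimum, in electronic energy at ωB97M-V/def2-TZVP//B3LYP-D3(BJ)/ma-def2-SVP (with p functions on hydrogen) in a conductor-like polarizable continuum model of water.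

Now walk through the kinds of energy. Bring in zero-point energy and the step shows a 16.4 kcal/mol barrier above the reactant at its lowest located minimum, in electronic energy with zero-point energy at ωB97M-V/def2-TZVP//B3LYP-D3(BJ)/ma-def2-SVP (with p functions on hydrogen) in a conductor-like polarizable continuum model of water. Enthalpy comes next, with a 16.7 kcal/mol barrier above the reactant at its lowest located minimum, in enthalpy at ωB97M-V/def2-TZVP//B3LYP-D3(BJ)/ma-def2-SVP (with p functions on hydrogen) in a conductor-like polarizable continuum model of water. And free energy? The harmonic treatment gives a 16.1 kcal/mol barrier above the reactant at its lowest located minimum, in free energy (harmonic, 1 atm) at ωB97M-V/def2-TZVP//B3LYP-D3(BJ)/ma-def2-SVP (with p functions on hydrogen) in a conductor-like polarizable continuum model of water.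

What about the soft vibrations? The treatment of low modes after Grimme gives each vibration an entropy between that of a harmonic oscillator and that of a free rotor, closer to the rotor the softer the vibration, while zero-point energy and enthalpy stay harmonic. With that treatment the step shows a 16.1 kcal/mol barrier above the reactant at its lowest located minimum, in free energy (low modes after Grimme, 1 atm) at ωB97M-V/def2-TZVP//B3LYP-D3(BJ)/ma-def2-SVP (with p functions on hydrogen) in a conductor-like polarizable continuum model of water.

Does the standard state matter? Change it and you get a 16.1 kcal/mol barrier above the reactant at its lowest located minimum, in free energy (low modes after Grimme, 1 M) at ωB97M-V/def2-TZVP//B3LYP-D3(BJ)/ma-def2-SVP (with p functions on hydrogen) in a conductor-like polarizable continuum model of water. The harmonic counterpart is a 16.1 kcal/mol barrier above the reactant at its lowest located minimum, in free energy (harmonic, 1 M) at ωB97M-V/def2-TZVP//B3LYP-D3(BJ)/ma-def2-SVP (with p functions on hydrogen) in a conductor-like polarizable continuum model of water.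

Now for the level of theory, on the same geometries. Keeping the structures of the saddle point and of the minima on both sides as B3LYP-D3(BJ)/ma-def2-SVP (with p functions on hydrogen) gave them, the barrier in electronic energy above the reactant at its lowest located minimum in a conductor-like polarizable continuum model of water is 14.4 kcal/mol at B3LYP-D3(BJ)/ma-def2-SVP (with p functions on hydrogen), 12.5 kcal/mol at B3LYP-D3(BJ)/def2-TZVP, 16.5 kcal/mol at M06-2X/def2-TZVP and 18.3 kcal/mol at ωB97M-V/def2-TZVP.

What does the medium do? Going from the gas phase to a conductor-like polarizable continuum model of water at B3LYP-D3(BJ)/ma-def2-SVP (with p functions on hydrogen), both on the geometries optimised in a conductor-like polarizable continuum model of water, in electronic energy, raises the barrier, counted from the reactant at its lowest located minimum, by 4.5 kcal/mol. Swap the continuum and going from the gas phase to a conductor-like polarizable continuum model of acetonitrile at B3LYP-D3(BJ)/ma-def2-SVP (with p functions on hydrogen), both on the geometries optimised in a conductor-like polarizable continuum model of water, in electronic energy, raises the barrier, counted from the reactant at its lowest located minimum, by 4.5 kcal/mol. Once again with another continuum, going from the gas phase to a conductor-like polarizable continuum model of dichloromethane at B3LYP-D3(BJ)/ma-def2-SVP (with p functions on hydrogen), both on the geometries optimised in a conductor-like polarizable continuum model of water, in electronic energy, raises the barrier, counted from the reactant at its lowest located minimum, by 4.1 kcal/mol.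

Where does the step lead? The path ends with a reaction energy that comes to 12.6 kcal/mol between the minima at the two ends of the path, in electronic energy at ωB97M-V/def2-TZVP//B3LYP-D3(BJ)/ma-def2-SVP (with p functions on hydrogen) in a conductor-like polarizable continuum model of water. It also shows a reaction energy that comes to 10.3 kcal/mol between the minima at the two ends of the path, in electronic energy at B3LYP-D3(BJ)/ma-def2-SVP (with p functions on hydrogen) in a conductor-like polarizable continuum model of water.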